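`CC(C)(C)[C:1]#[N+:6][N-:7]C.C[CH:5]=[CH2:9]>>CC(C)(C)[C:1]1=[N:6][N:7](C)[C@@H:5](C)[CH2:9]1`

`CC(C)(C)[C:1]#[N+:6][N-:7]C.O=[N+]([O-])[CH:5]=[CH2:9]>>CC(C)(C)[C:1]1=[N:6][N:7](C)[C@@H:5]([N+](=O)[O-])[CH2:9]1`

The two reactions shown share their class: either one, taken from left to right as drawn, is a 1,3-dipolar cycloaddition of a nitrile imine to an alkene.

The single change between the two structures is the group on C5: the methyl member carries a methyl group there, the nitro member a nitro group. On the left-hand side of each reaction stand two separate molecules. One is the nitrile imine, in which C1 bears a tert-butyl group and is triply bonded to N6; N6 is bonded to N7, which bears a methyl group of its own. N6 has a formal positive charge and N7 a formal negative charge. The other is the alkene, with a double bond between C5 and the methylene end C9. On the right-hand side of each reaction stands one molecule, with a ring of five atoms: C1, N6, N7, C5 and C9. The right-hand side has two new bonds, C1-C9 and N7-C5. C9-C5 drops to a single bond. C1-N6, triple on the left-hand side, is double on the right-hand side, and the formal charges on N6 and N7 are gone. The changed group sits directly on C5 on both sides, on an atom whose bonds change: at one end of the alkene double bond on the left-hand side, and on a ring carbon bonded to N7 and C9 on the right-hand side.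

Only the level changes; the reaction energies stay electronic and in the gas phase; the four numbers rest on the structures optimised at B3LYP-D3(BJ)/def2-SVP; a reaction energy is, for both members, the difference between the separate, relaxed molecules of the two sides, left-hand side subtracted from right-hand side; lower means more negative or less positive, and a lower member is named only where the two differ by more than 1.0 kcal/mol.

At B3LYP/def2-SVP, -58.8 kcal/mol is computed as the reaction energy of the methyl member, -61.7 kcal/mol as that of the nitro member; the two differ by 2.9 kcal/mol, with the nitro member the lower.

The methyl member's reaction energy at B3LYP-D3(BJ)/def2-SVP amounts to -66.6 kcal/mol, the nitro member's to -70.4 kcal/mol; the difference comes to 3.8 kcal/mol, and the lower value belongs to the nitro member.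

The difference, the nitro member's reaction energy less the methyl member's, is itself a reaction energy: that of a formal exchange, the nitro member's reaction run forwards and the methyl member's run backwards.

The methyl member's reaction energy shifts by -7.8 kcal/mol between B3LYP/def2-SVP and B3LYP-D3(BJ)/def2-SVP; the nitro member's shifts by -8.7 kcal/mol; that takes the difference from -2.9 kcal/mol to -3.8 kcal/mol: a change of 0.9 kcal/mol.

In this class, where 178 pairs of 213 reactions are counted, this change of level shifts a reaction energy by 7.6 kcal/mol and the difference within a pair by 0.6 kcal/mol, median sizes; in eight pairs out of ten the difference changes by at most 1.2 kcal/mol; of 124 pairs with a lower member at B3LYP/def2-SVP, that member is still the lower at B3LYP-D3(BJ)/def2-SVP in 110, the other one in 2, and the call is too close in 12; this pair was itself counted for the class.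

On a further pair from this class, carry the difference at B3LYP/def2-SVP over unchanged; eight times out of ten the difference at B3LYP-D3(BJ)/def2-SVP lies within 1.2 kcal/mol of that; of the 124 ranked pairs the ranking survives in 110; single reaction energies are shifted at least twice as much, 7.6 kcal/mol against 0.6 kcal/mol in the median; whether either level is right in itself, these counts do not say.

In this pair the difference changes by 0.9 kcal/mol, within the rule's 1.2 kcal/mol; the nitro member stays the lower member, at B3LYP/def2-SVP and at B3LYP-D3(BJ)/def2-SVP.

How often such an estimate holds was counted on some computed cases of the class; for further cases it may hold less often.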